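Which bonds change in `C[C:9](C(O)[CH2:2]C)=[O:7]>>C[C:9]1([OH:7])C(O)[CH:2]1C`, and how high is the barrier of this step?

C2-C9 and O7-H2 have to be made, C2-H2 has to be broken, and C9-O7 drops to a single bond.

By its class are meant the steps of two public data sets, computed anew, that share its pattern of bonds formed, broken and changed in order between the same elements.

Let us go through the reactant slowly. It is a hydroxy ketone with an open chain of five carbons and no formal charge. The carbonyl carbon, C9, carries O7 through a double bond and has a methyl group on one side. On its other side stands an unlabelled carbon bearing a hydroxy group and one hydrogen. That carbon links C9 to C2, and none of its own bonds change in this step. C2 is a methylene carbon: it bears a methyl group, H2 and one other hydrogen. O7 bears no hydrogen in the reactant.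

Now read the changes from those atoms. C2 and C9 are not bonded in the reactant, and one carbon stands between them in the chain. The new C2-C9 bond joins these two ends. H2 is lost from C2 and forms the new O7-H2 bond, on the oxygen of the carbonyl group. At the saddle point, the reacting atoms C2, C9, O7 and H2 form a ring of four atoms.

The product is new in two ways. It has a three-membered carbon ring, made up of C2, C9 and the unlabelled carbon, which keeps its hydroxy group. C9 now bears a hydroxy group of its own, made of O7 and H2, beside its methyl group, and C2 bears its methyl group and one hydrogen.

Geometries from B3LYP-D3(BJ)/def2-SVP; on them electronic energies in the gas phase, barriers from the minimum at the reactant end of the path.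

From B3LYP/def2-SVP to B3LYP-D3(BJ)/def2-SVP this step's barrier goes from 91.5 kcal/mol to 91.3 kcal/mol: by -0.2 kcal/mol.

That move has a median of -0.5 kcal/mol in its class (95 steps computed alike) and runs from -1.4 kcal/mol to 0.0 kcal/mol in eight of ten: this step lies inside that span.

Between B3LYP/def2-SVP and B3LYP-D3(BJ)/def2-SVP the class's median move is small, -0.5 kcal/mol: on a next step of this class computed alike it is the allowance that counts: 0.9 kcal/mol around the barrier at B3LYP/def2-SVP with the median added, as in eight of ten or more of these steps.

This step's own sum, 91.0 kcal/mol, misses its barrier at B3LYP-D3(BJ)/def2-SVP by 0.3 kcal/mol: within the allowance; with nothing added the two barriers lie 0.2 kcal/mol apart; this step is itself among the 95 steps counted.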